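Let us start with what you can read straight off the drawing: `C1CC1[N+:5](=[CH2:1])[O-:2].C[C:7]#[C:8]C=O>>C[C:7]1=[C:8](C=O)[O:2][N:5](C2CC2)[CH2:1]1`. In the left-hand molecule, N5 bears a cyclopropyl group and the formal positive charge. Its neighbours are C1, a methylene end joined to N5 by a double bond, and O2, which bears the formal negative charge. So C1, N5 and O2 form a chain with N5 in the middle. In the other molecule, C7 and C8 are joined by a triple bond. C7 bears a methyl group, and C8 bears an aldehyde group.

Now compare the two sides of the arrow. On the right, C1 is bonded to C7 and O2 is bonded to C8, so two new bonds form, C1-C7 and O2-C8, and a ring closes. Count round it and you pass C1, C7, C8, O2 and N5: five atoms. C1-N5 drops to a single bond. C7-C8, a triple bond on the left, stands as a double bond on the right, with the methyl group and the aldehyde group still in their places. The cyclopropyl group stays on N5, which carries no formal charge on the right.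

The step drawn here, read from left to right, is a 1,3-dipolar cycloaddition of a nitrone to an alkyne.

So you know which bonds change. The heights and the sequence come from the calculation, and you need its conventions. In what comes next, barriers are counted from the complex of the two partners; unless something else is named they are given in electronic energy, in the gas phase, at B3LYP-D3(BJ)/def2-SVP, and bond orders are Wiberg bond orders in the IAO basis and charges are IAO charges.

Walk along the path from the reactant side, with your eye on two pairs of atoms, C1 with C7 and O2 with C8. 3% into the stretch of the path in which the bonds change, the electronic energy at B3LYP-D3(BJ)/def2-SVP in the gas phase stands at 5.4 kcal/mol above the complex of the two partners; C1-C7 is 2.51 Å long (bond order 0.10), O2-C8 is 2.58 Å long (0.05).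

Where does the transition state lie? The transition state comes at 30% of the stretch of the path in which the bonds change. How high is it? The calculation gives a barrier in electronic energy above the complex of the two partners at B3LYP-D3(BJ)/def2-SVP in the gas phase that comes to 12.2 kcal/mol. Right beside that stands a barrier in electronic energy above the complex of the two partners at ωB97M-V/def2-TZVP//B3LYP-D3(BJ)/def2-SVP in the gas phase that comes to 17.3 kcal/mol.

Which of the two new bonds has come further at that point? C1-C7 is further along than O2-C8 at the transition state. And how far along are the two there? The two forming bonds have made 30% of their change in bond order at the transition state, on average: by that measure (under 40% early, over 60% late) it is early; where it lies on the way, in per cent of the stretch, is another measure.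

Now you can ask about the whole stretch: do C1-C7 and O2-C8 change together or one after the other? Along the path C1-C7 changes before O2-C8. On the way, C1-C7 reaches half of its change at 32% of the stretch of the path in which the bonds change, and O2-C8 reaches half of its change at 69% of that stretch.

Turn now to O2 and C8, with C1 and C7 beside them. 75% into the stretch of the path in which the bonds change, the electronic energy at B3LYP-D3(BJ)/def2-SVP in the gas phase stands at 1.7 kcal/mol below the complex of the two partners; C1-C7 is 1.57 Å long (bond order 0.90), O2-C8 is 1.85 Å long (0.62).

Mind you, the point at 75% of that stretch is not the path's end: its energy stands 35.9 kcal/mol above the minimum at the product end of the path. For the step, the calculation finds a reaction energy of -37.6 kcal/mol in electronic energy between the minima at the two ends of the path at B3LYP-D3(BJ)/def2-SVP in the gas phase.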